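Look first at the two starting molecules as drawn: `C[C:7]#[N+:3][C-:9](c1ccccc1Cl)[CH:4]=[CH2:1]` and `CO[C-:9]([CH:4]=[CH2:1])[N+:3]#[C:7]C`. What do they share? In both, C9 is bonded to N3 and to C4, C4 is doubly bonded to C1, N3 is triply bonded to C7, and C7 carries a methyl group. What differs? One group on C9: a 2-chlorophenyl group in one member, a methoxy group in the other.

Now you draw the step itself, `C[C:7]#[N+:3][C-:9](c1ccccc1Cl)[CH:4]=[CH2:1]>>C[C:7]1=[N:3][C:9](c2ccccc2Cl)=[CH:4][CH2:1]1`, and for the other member, `CO[C-:9]([CH:4]=[CH2:1])[N+:3]#[C:7]C>>CO[C:9]1=[CH:4][CH2:1][C:7](C)=[N:3]1`. The product has a five-membered ring. The new bond C7-C1 closes that ring, C9-C4 rises to a double bond, N3-C7 drops to a double bond, and C4-C1 drops to a single bond. Where does the varied group sit, then? Directly on C9, a reacting atom, and C9 is one of the two atoms of C9-C4. The new bond itself does not touch C9.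

That leaves you two open questions. What does the change of group do to the barrier? And what does it do to the ring-closing bond at the transition state?

Energies are given in electronic energy at ωB97M-V/def2-TZVP//B3LYP-D3(BJ)/def2-SVP in the gas phase, unless something else is named, and a barrier is counted from the reactant at its lowest located minimum. Going through the pair, from the methoxy member to the 2-chlorophenyl member the barrier in electronic energy above the reactant at its lowest located minimum at ωB97M-V/def2-TZVP//B3LYP-D3(BJ)/def2-SVP in the gas phase goes up by 2.2 kcal/mol, from 7.8 kcal/mol to 10.0 kcal/mol. Beside that stands a second comparison: the barrier in electronic energy above the reactant at its lowest located minimum at B3LYP-D3(BJ)/def2-SVP in the gas phase for the methoxy member, 10.1 kcal/mol, is lower than that for the 2-chlorophenyl member, 12.9 kcal/mol.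

How far along is the step at its saddle point? By bond order is meant the Wiberg bond order in the IAO basis, at B3LYP-D3(BJ)/def2-SVP, and in the calculation the transition state is early in both members. Take the bond that closes the ring, C7-C1. How long is it in each member? C7-C1 at the transition state of the methoxy member, 2.47 Å, is longer than that bond at the transition state of the 2-chlorophenyl member, 2.41 Å. And where does the step end? Once the ring is closed, the reaction energy in electronic energy between the separate, relaxed molecules of the two sides at ωB97M-V/def2-TZVP//B3LYP-D3(BJ)/def2-SVP in the gas phase for the 2-chlorophenyl member, -51.8 kcal/mol, is higher than that for the methoxy member, -54.4 kcal/mol.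

Does the C7-C1 distance at the transition state go along with the barrier here?

In this pair the lower barrier in electronic energy above the reactant at its lowest located minimum at ωB97M-V/def2-TZVP//B3LYP-D3(BJ)/def2-SVP in the gas phase goes with the longer C7-C1 distance at the transition state.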